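At the reactant end of the path, before any bond has started to change, the atoms still belong to two separate molecules. The step as drawn runs `[CH:4]#[N+:1][CH2-:3].O=[N+]([O-])/[CH:5]=[CH:8]/C1CC1>>O=[N+]([O-])[C@@H:5]1[CH:4]=[N:1][CH2:3][C@H:8]1C1CC1`. As drawn, from left to right, this step is a 1,3-dipolar cycloaddition of a nitrile ylide to an alkene.

The ylide, `[CH:4]#[N+:1][CH2-:3]`, is a chain of three heavy atoms, C4, N1 and C3, with N1 in the middle. Its formal charges are drawn as plus on N1 and minus on C3. C4 is joined to N1 by a triple bond and carries one hydrogen. C3 is a methylene end and carries two hydrogens. Neither end of the ylide bears any group beyond these hydrogens.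

The alkene, `O=[N+]([O-])/[CH:5]=[CH:8]/C1CC1`, has its double bond between C5 and C8, and here both reacting atoms are substituted. C5 carries a nitro group and one hydrogen. C8 carries a cyclopropyl group and one hydrogen.

Reading the labels across the arrow shows which end meets which. C4 becomes attached to C5, the carbon with the nitro group, and C3 becomes attached to C8, the carbon with the cyclopropyl group. So two new bonds form, C4-C5 and C3-C8, and a ring closes. In the same step, C5-C8 drops to a single bond. Nothing is drawn as breaking: every heavy atom of both reactants is still present in the product. Each end of the ylide receives one new neighbour from the alkene, while N1 stands between C4 and C3 at both ends of the path.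

The product, `O=[N+]([O-])[C@@H:5]1[CH:4]=[N:1][CH2:3][C@H:8]1C1CC1`, is a five-membered ring holding one nitrogen atom. Going round it from the carbon with the nitro group, the ring runs C5, C4, N1, C3, C8 and back to C5. C4 keeps its hydrogen and is doubly bonded to N1, and N1 is singly bonded to C3, which keeps its two hydrogens. The formal charges of the ylide are gone from the ring atoms, and the nitro group keeps its own. C5 now has as its neighbours the nitro group, a hydrogen, C4 and C8. C8 has the cyclopropyl group, a hydrogen, C3 and C5. Both carbons are drawn as stereocentres, so the two substituents stand on adjacent ring carbons, the nitro group next to C4 and the cyclopropyl group next to C3.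

Energies are electronic, at B3LYP-D3(BJ)/def2-SVP in the gas phase, counted from the complex of the two partners; how far a bond has come means the share made of its change in Wiberg bond order between the path's two ends. The step has a barrier of 7.4 kcal/mol and a reaction energy of -60.1 kcal/mol. The saddle point has C4-C5 at 2.46 Å (bond order 0.20) and C3-C8 at 2.36 Å (bond order 0.28). 24%: so far, on the mean, the two forming bonds have come at the saddle point; over 166 steps of the class, computed alike, the median is 23%, and the middle eight tenths run from 17% to 27%: this step lies inside that span. Up to a reaction energy of -61.9 kcal/mol, their median, these steps make up the more downhill half, with saddle points at a median of 22%; the other half at 24%: in this class the bonds have come less far at the saddle points of the more downhill steps; this step is of the less downhill half. Three classes, computed alike and ordered by their median reaction energies, each with that median and, behind it, the median of how far the bonds have come at its saddle points: this step's class, 166 steps: -61.9 kcal/mol, 23%; a 1,3-dipolar cycloaddition of a diazo compound to an alkene, 657 steps: -23.3 kcal/mol, 34%; an electrocyclic ring opening of a cyclobutenone to a vinylketene, 632 steps: -1.5 kcal/mol, 59%. For steps of this kind the more reliable ωB97M-V/def2-TZVP puts the reaction energy about 8 kcal/mol lower than B3LYP-D3(BJ)/def2-SVP does, which would make it about -68 kcal/mol for this step. At ωB97M-V/def2-TZVP the median reaction energy for this step's class would be about -70 kcal/mol in place of -61.9 kcal/mol. At ωB97M-V/def2-TZVP the median reaction energy for the 1,3-dipolar cycloaddition of a diazo compound to an alkene would be about -31 kcal/mol in place of -23.3 kcal/mol.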